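Bonds to make and break, read from `C[N:3]([C:1](C1OCCO1)=[O:2])[Si:7](C)(C)C>>C/[N:3]=[C:1](\C1OCCO1)[O:2][Si:7](C)(C)C`: Si7-O2 forms and Si7-N3 breaks. As drawn, from left to right, this step is a 1,3-shift of a silyl group from nitrogen to oxygen. Left side: an amide. C1 is the carbonyl carbon, with O2 double-bonded to it and N3 singly bonded. N3 has three partners: C1, a methyl group and the trimethylsilyl group, whose silicon is Si7, with three methyl groups of its own. The other substituent on C1 is a five-membered dioxolane ring of three carbons and two oxygens, joined through the ring carbon between the two ring oxygens, an acetal carbon with one hydrogen. Right side: a silyl imidate, an isomer of the amide, with no formal charge on either molecule. Here N3-C1 rises to a double bond and C1-O2 drops to a single bond. N3 has two partners, C1 and its methyl group. O2 sits between C1 and Si7. The double bond is drawn with a fixed geometry: the methyl on N3 stands trans to O2 and cis to the ring carbon. One set of geometries, optimised at B3LYP-D3(BJ)/def2-SVP, serves both levels; a reaction energy is the difference between the reactant and the product, each at its lowest located minimum; electronic energies in the gas phase are used throughout. This step's reaction energy reads 4.5 kcal/mol at B3LYP-D3(BJ)/def2-SVP and 2.4 kcal/mol at B3LYP-D3(BJ)/def2-TZVP: the reaction energy shifts by -2.1 kcal/mol. For this class (198 counted steps), the same change of level shifts the reaction energy by -1.7 kcal/mol in the median, by -2.3 kcal/mol to -1.5 kcal/mol in eight of ten; among those counted, this step lies inside that span. On a further step of the class, the estimate of the reaction energy at B3LYP-D3(BJ)/def2-TZVP is the value at B3LYP-D3(BJ)/def2-SVP less 1.7 kcal/mol, allowing 0.6 kcal/mol, that span's farthest reach from its median; the margin is on the shift between the two levels alone, not on how accurate either level is. This step by the rule: 4.5 kcal/mol less 1.7 kcal/mol comes to 2.8 kcal/mol, where B3LYP-D3(BJ)/def2-TZVP gives 2.4 kcal/mol; the two values lie 0.4 kcal/mol apart, inside the margin.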